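Groups on the reacting atoms, as drawn in `C[C@@H:1]1[CH:5]=[C:6](C(F)(F)F)[CH2:4][S:9]1(=O)=O>>C/[CH:1]=[CH:5]/[C:6](C(F)(F)F)=[CH2:4].O=[S:9]=O`: C1 carries a methyl group and one hydrogen and is a stereocentre, C4 is a methylene, C5 carries one hydrogen, and C6 carries a trifluoromethyl group. S9 is bonded to C1 and to C4 and has two oxo oxygens. The step drawn here, read from left to right, is a cheletropic loss of sulfur dioxide from a 3-sulfolene to a diene. The left side is a single molecule, `C[C@@H:1]1[CH:5]=[C:6](C(F)(F)F)[CH2:4][S:9]1(=O)=O`, a five-membered ring of four carbons and one sulfur, with one carbon-carbon double bond in it. The right side is two molecules: the open-chain diene `[CH2:4]=[C:6](/[CH:5]=[CH:1]/C)C(F)(F)F` and sulfur dioxide `O=[S:9]=O`. C1-S9 breaks and C4-S9 breaks, which leaves S9 with no carbon partner. No new bond joins atoms that were unconnected on the left. Within the carbon framework, C1-C5 rises to a double bond, C6-C4 rises to a double bond, and C5-C6 drops to a single bond. C1 has lost its stereocentre on the product side, and its methyl group and C6 are drawn trans across the new C1-C5 double bond. C4 is now the terminal methylene of the diene. Only the level of the energy changes: the geometries are those of B3LYP-D3(BJ)/def2-SVP; the energies are electronic, in the gas phase; each reaction energy is taken between the separate, relaxed molecules of the two sides. For this step the calculation gives a reaction energy of 7.5 kcal/mol at B3LYP-D3(BJ)/def2-SVP and of 16.4 kcal/mol at ωB97M-V/def2-TZVP; the shift is +8.9 kcal/mol. Within the class, over 493 counted steps, shifts run from +7.6 kcal/mol to +10.1 kcal/mol in eight cases of ten, with a median of +8.8 kcal/mol; among those counted, this step lies inside that span. For a further step in this class, add 8.8 kcal/mol to the value at B3LYP-D3(BJ)/def2-SVP, and the result estimates its reaction energy at ωB97M-V/def2-TZVP; the margin is 1.3 kcal/mol, that span's farthest reach from its median; the margin is on the shift between the two levels alone, not on how accurate either level is. Applied to this step, the rule turns 7.5 kcal/mol into 16.3 kcal/mol (plus 8.8 kcal/mol), against 16.4 kcal/mol at ωB97M-V/def2-TZVP; 0.1 kcal/mol apart, inside the margin.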